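What number is "the barrier" of the step `C1COC([c:8]2[n:7][n:10][cH:4][n:5][n:9]2)O1.C[C:3]#[CH:1]>>C[C:3]1=[CH:1][C@:8]2(C3OCCO3)[N:7]=[N:10][C@H:4]1[N:5]=[N:9]2`, and on what does that number depend?

The azine is a six-membered ring with four nitrogens and two carbons. C8 lies between N7 and N9 and carries a five-membered ring with two oxygens, attached through the carbon between those oxygens. C4 lies between N5 and N10 and carries a hydrogen. In the alkyne, C3 carries the methyl group and C1 carries a hydrogen. Two bonds form: C4-C3 joins the ring hydrogen's carbon to the methyl-bearing alkyne carbon, and C8-C1 joins the substituted ring carbon to the alkyne's other end. In the product, C4 and C8 are bridgeheads linked by three bridges: N5-N9, N10-N7 and C3-C1. C4-N5, C4-N10, N9-C8 and N7-C8 each drop to a single bond, and C3-C1 drops from a triple to a double bond, while N5-N9 and N10-N7 each rise to a double bond.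

As drawn, from left to right, this step is a Diels-Alder reaction of an azine with an alkyne.

This leaves three questions. How high is the saddle point? From which starting point is that height counted? How far does the number move with the level of theory?

The setting, unless another is named: electronic energy, ωB97M-V/def2-TZVP//B3LYP-D3(BJ)/def2-SVP, the gas phase, with a barrier measured from the separated molecules. For the climb to the saddle point, the calculation gives a 15.5 kcal/mol barrier in electronic energy above the separated molecules at ωB97M-V/def2-TZVP//B3LYP-D3(BJ)/def2-SVP in the gas phase.

The two molecules can also meet in a complex, and that minimum offers a second starting point. From there, the same saddle point carries a 20.7 kcal/mol barrier in electronic energy above the complex of the two partners at ωB97M-V/def2-TZVP//B3LYP-D3(BJ)/def2-SVP in the gas phase. The distance between the two zeros can also be stated at the level of the geometries.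

Counted from the complex of the two partners the barrier in electronic energy at B3LYP-D3(BJ)/def2-SVP in the gas phase is 7.6 kcal/mol higher than counted from the separated molecules. Keep basis-set superposition in mind: with a double-zeta basis, partners that sit close use each other's basis functions, so the complex and the saddle point both come out a few kcal/mol too low relative to the separated molecules.

Now the structures stay as they are, and only the method behind the energy changes. Keeping the structures of the saddle point and of the minima on both sides as B3LYP-D3(BJ)/def2-SVP gave them, the barrier in electronic energy above the separated molecules in the gas phase is 10.9 kcal/mol at B3LYP-D3(BJ)/def2-SVP, 9.5 kcal/mol at B3LYP-D3(BJ)/6-31G(d), 13.5 kcal/mol at M06-2X/6-311+G(d,p), 11.4 kcal/mol at M06-2X/6-31G(d) and 15.5 kcal/mol at ωB97M-V/def2-TZVP.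

Three of these levels can be set directly against the level of the geometries. With B3LYP-D3(BJ)/def2-SVP as the reference, B3LYP-D3(BJ)/6-31G(d)//B3LYP-D3(BJ)/def2-SVP gives a barrier, counted from the separated molecules, that is 1.4 kcal/mol lower, in electronic energy in the gas phase. For the second comparison, with B3LYP-D3(BJ)/def2-SVP as the reference, M06-2X/6-311+G(d,p)//B3LYP-D3(BJ)/def2-SVP gives a barrier, counted from the separated molecules, that is 2.6 kcal/mol higher, in electronic energy in the gas phase. For the third, with B3LYP-D3(BJ)/def2-SVP as the reference, M06-2X/6-31G(d)//B3LYP-D3(BJ)/def2-SVP moves the barrier, counted from the separated molecules, by no more than 0.5 kcal/mol, in electronic energy in the gas phase: the two values count as about the same.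

Where does the step lead? The bicycle lies at a reaction energy of -35.9 kcal/mol in electronic energy between the minima at the two ends of the path at ωB97M-V/def2-TZVP//B3LYP-D3(BJ)/def2-SVP in the gas phase. The geometry's level gives a reaction energy of -33.5 kcal/mol in electronic energy between the minima at the two ends of the path at B3LYP-D3(BJ)/def2-SVP in the gas phase.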